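`CC[C:9]1=[CH:6][CH:1]=[CH:5][C@H:4]1[Si:3](C)(C)C`

A trimethylsilyl group and one hydrogen sit on C4. The neighbours of C4 are C9, which carries an ethyl group, and C5, which carries one hydrogen. The reactant is built on a five-membered carbon ring. In that ring C5 is double-bonded to C1, C9 is double-bonded to C6, and C1 is joined to C6.

The reaction as drawn is `CC[C:9]1=[CH:6][CH:1]=[CH:5][C@H:4]1[Si:3](C)(C)C>>CC[C:9]1=[CH:4][C@H:5]([Si:3](C)(C)C)[CH:1]=[CH:6]1`.

The step drawn here, read from left to right, is a [1,5]-sigmatropic shift of a silyl group around a cyclopentadiene ring.

Si3-C4 breaks and Si3-C5 forms. In the ring, C4-C9 rises to a double bond and C5-C1 drops to a single bond. C1-C6 rises to a double bond and C6-C9 drops to a single bond.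

What should such a step look like? From the structures one would expect the silicon to bridge C4 and C5. The forecaster reasoned that a large polarizable atom with diffuse orbitals could reach both carbons at once. It reasoned that the silicon-carbon bond should be long and weak, and it expected a climb easier than for a hydrogen shift. The forecaster judged that the two ends should lie close in energy, since the ethyl carbon would be a double-bond carbon on both sides. With such ends the transition state should lie centrally on the path. The forecaster expected a single concerted motion with no intermediate, and it expected neither bond change to lead the other.

Now to the path. Energies are given in electronic energy at B3LYP-D3(BJ)/def2-SVP in the gas phase, unless something else is named, and a barrier is counted from the minimum at the reactant end of the path, and by bond order is meant the Wiberg bond order in the IAO basis. The atoms to watch are Si3, C4 and C5: at 3% of the stretch of the path in which the bonds change the electronic energy at B3LYP-D3(BJ)/def2-SVP in the gas phase is 4.5 kcal/mol above the minimum at the reactant end of the path, with Si3-C5 at 2.58 Å (bond order 0.07), Si3-C4 at 1.97 Å (0.71).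

Where does the transition state lie? The transition state lies at 49% of the stretch of the path in which the bonds change. On its place along the path, the blind forecast that the transition state would be central holds: judged by how far the bond changes have come at the transition state, 51% on average (under 40% early, over 60% late), the transition state is central; the per cent of the stretch says where it lies on the way, which is another measure.

How high does the transition state stand? The calculation gives a barrier of 13.4 kcal/mol in electronic energy above the minimum at the reactant end of the path at ωB97M-V/def2-TZVP//B3LYP-D3(BJ)/def2-SVP in the gas phase. The path itself has a barrier of 14.8 kcal/mol in electronic energy above the minimum at the reactant end of the path at B3LYP-D3(BJ)/def2-SVP in the gas phase. The blind forecast of 14.0 kcal/mol for the barrier in electronic energy above the minimum at the reactant end of the path at B3LYP-D3(BJ)/def2-SVP in the gas phase was 0.8 kcal/mol too low, which counts as a hit.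

How do Si3-C4 and Si3-C5 stand at the saddle point? At 49% of the stretch of the path in which the bonds change the electronic energy at B3LYP-D3(BJ)/def2-SVP in the gas phase is 14.8 kcal/mol above the minimum at the reactant end of the path, with Si3-C5 at 2.18 Å (bond order 0.40), Si3-C4 at 2.20 Å (0.38). Si3-C4 and Si3-C5 are about equally far along at the transition state. Si3-C4 is half changed at 47% of the stretch of the path in which the bonds change, and Si3-C5 is half changed at 48% of that stretch. As for the sequence of the two bonds, the blind forecast that the two bonds would change together along the path is left without a verdict here.

The forecast that the path would run in one stage holds: the path has a single stage.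

On the other side of the saddle point, the bonds to watch are again Si3-C4 and Si3-C5: at 98% of the stretch of the path in which the bonds change the electronic energy at B3LYP-D3(BJ)/def2-SVP in the gas phase is 5.4 kcal/mol above the minimum at the reactant end of the path, with Si3-C5 at 1.97 Å (bond order 0.71), Si3-C4 at 2.62 Å (0.06).

The point at 98% of that stretch is not the path's end: its energy stands 6.1 kcal/mol above the minimum at the product end of the path. The step has a reaction energy in electronic energy between the minima at the two ends of the path at B3LYP-D3(BJ)/def2-SVP in the gas phase that comes to -0.7 kcal/mol.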